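In `CCOc1cc2c(c[c:1]1[Cl:4])nc(SCCn1ccnc1)n2C.c1cc[n-:9]c1>>CCOc1cc2c(c[c:1]1-[n:9]1cccc1)nc(SCCn1ccnc1)n2C.[Cl-:4]` two bonds change: C1-N9 forms and C1-Cl4 breaks. C1 is a carbon of the six-membered ring of the substrate, bonded to the ring carbon that bears the ethoxy group. N9 is the nitrogen of the pyrrolide, a five-membered ring with the formal negative charge on that nitrogen. On the product side the negative charge stands on Cl4, the chloride. As drawn, the step is an attack of an anionic nucleophile on an aromatic carbon that bears a halogen.

How high does the saddle point of this step stand? And does one number answer that, or several?

For an answer in numbers, numbers mean electronic energy, gas phase, with barriers from the separated molecules, unless said otherwise. The source of geometries and energies is the neural network potential OrbMol v2. The calculation gives this step a barrier of 8.5 kcal/mol above the separated molecules, in electronic energy. Only one starting conformer was followed.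

What becomes of that number when the energy is something other than the bare electronic one? Treating low modes after Grimme places the entropy of each vibration between that of a harmonic oscillator and that of a free rotor, the closer to the rotor the softer the vibration, while zero-point energy and enthalpy stay harmonic. Free energy gives the step a barrier of 21.6 kcal/mol above the separated molecules, in free energy (298 K, 1 atm, low modes after Grimme). Going from electronic energy to free energy raises the barrier, counted from the separated molecules, by 13.1 kcal/mol. Most of that rise is the price of joining two freely moving molecules into one.

From where is the barrier counted? Two partners offer two zeros: the separated molecules, and the minimum that the substrate and the pyrrolide form as a pair. The second zero gives the same saddle point a barrier of 39.9 kcal/mol above the complex of the two partners, in electronic energy. Counted from the complex of the two partners the barrier in electronic energy is 31.4 kcal/mol higher than counted from the separated molecules. In free energy that zero gives a barrier of 39.4 kcal/mol above the complex of the two partners, in free energy.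

Where does the step lead? In the product N9 is bonded to C1, and Cl4 is a chloride anion. The calculation finds a -28.3 kcal/mol reaction energy between the minima at the two ends of the path, where the products lie together as one complex (a count from the complex of the reactants, not from the separated molecules), in electronic energy. The potential was trained to reproduce ωB97M-V/def2-TZVPD results. The energy of the saddle point was lowered by three tenths of a kcal/mol, a correction fitted to DFT on steps of this kind.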